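When you say "the barrier" for this step, which number do you mean, and how high is it?

Let us begin with the reactant, `N#C[C:5]1=[CH:6][C@@H:3]2[CH2:9][CH2:7][C@H:10]1[C:4](C(F)(F)F)=[C:2]2[N+](=O)[O-]`. C3 and C10 are the two bridgeheads, and the methylene carbons C9 and C7 link them. C3 stands next to C2, which bears the nitro group. C10 stands next to C4, which bears the trifluoromethyl group, and next to C5, which bears the cyano group. Drawn in full, the step is `N#C[C:5]1=[CH:6][C@@H:3]2[CH2:9][CH2:7][C@H:10]1[C:4](C(F)(F)F)=[C:2]2[N+](=O)[O-]>>N#C[c:5]1[cH:10][c:4](C(F)(F)F)[c:2]([N+](=O)[O-])[cH:3][cH:6]1.[CH2:7]=[CH2:9]`. C3-C9 and C10-C7 break, and C7-C9 rises to a double bond. The methylene carbons leave as `C=C`, and the ring remains as `N#Cc1ccc([N+](=O)[O-])c(C(F)(F)F)c1`.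

As drawn, from left to right, this step is a retro-Diels-Alder loss of an alkene from a bicyclooctadiene to an arene.

From the structures alone, the forecaster reasoned that gaining an aromatic ring and a free alkene would release energy. It reasoned that conjugation of the three groups with the new ring would add to that gain, though it was mistaken to count the trifluoromethyl group, which has no pi bond to conjugate. The forecaster expected two sigma bonds to need stretching before the gain could be felt. It thought the three groups would bring the barrier down somewhat by polarizing the breaking bonds.

Now for numbers. Here the level is ωB97M-V/def2-TZVP//B3LYP-D3(BJ)/def2-SVP in the gas phase, energies are told in electronic energy and a barrier is measured from the reactant at its lowest located minimum, save where something else is named. On that footing, the calculation gives a 37.4 kcal/mol barrier at ωB97M-V/def2-TZVP//B3LYP-D3(BJ)/def2-SVP in the gas phase, in electronic energy, above the reactant at its lowest located minimum. The blind forecast of 30.0 kcal/mol for the barrier in electronic energy above the reactant at its lowest located minimum at ωB97M-V/def2-TZVP//B3LYP-D3(BJ)/def2-SVP in the gas phase was 7.4 kcal/mol too low.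

That is one number for the saddle point, and other kinds of energy give others. Including zero-point energy yields a 34.4 kcal/mol barrier at ωB97M-V/def2-TZVP//B3LYP-D3(BJ)/def2-SVP in the gas phase, in electronic energy with zero-point energy, above the reactant at its lowest located minimum. Enthalpy comes next, with a 34.7 kcal/mol barrier at ωB97M-V/def2-TZVP//B3LYP-D3(BJ)/def2-SVP in the gas phase, in enthalpy, above the reactant at its lowest located minimum. Harmonic free energy brings a 34.2 kcal/mol barrier at ωB97M-V/def2-TZVP//B3LYP-D3(BJ)/def2-SVP in the gas phase, in free energy (harmonic, 1 atm), above the reactant at its lowest located minimum. Treating the low modes after Grimme yields a 34.1 kcal/mol barrier at ωB97M-V/def2-TZVP//B3LYP-D3(BJ)/def2-SVP in the gas phase, in free energy (low modes after Grimme, 1 atm), above the reactant at its lowest located minimum.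

The standard state says at what pressure or concentration each species is taken when its free energy is quoted, and for dissolved species the reference is a fixed concentration instead of a fixed gas pressure. Moving the harmonic free energy to the molar reference gives a 34.2 kcal/mol barrier at ωB97M-V/def2-TZVP//B3LYP-D3(BJ)/def2-SVP in the gas phase, in free energy (harmonic, 1 M), above the reactant at its lowest located minimum. The Grimme treatment on that same reference gives a 34.1 kcal/mol barrier at ωB97M-V/def2-TZVP//B3LYP-D3(BJ)/def2-SVP in the gas phase, in free energy (low modes after Grimme, 1 M), above the reactant at its lowest located minimum.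

Where does the count begin? All of these start from the reactant at its lowest located minimum. The path itself begins at a minimum of its own, and from there the calculation has a 36.7 kcal/mol barrier at ωB97M-V/def2-TZVP//B3LYP-D3(BJ)/def2-SVP in the gas phase, in electronic energy, above the minimum at the reactant end of the path.

Last comes where the step leads. The path ends with a 3.2 kcal/mol reaction energy at ωB97M-V/def2-TZVP//B3LYP-D3(BJ)/def2-SVP in the gas phase, in electronic energy, between the minima at the two ends of the path. The geometry's level shows a -1.4 kcal/mol reaction energy at B3LYP-D3(BJ)/def2-SVP in the gas phase, in electronic energy, between the minima at the two ends of the path. The separated products show an 8.1 kcal/mol reaction energy at ωB97M-V/def2-TZVP//B3LYP-D3(BJ)/def2-SVP in the gas phase, in electronic energy, between the separate, relaxed molecules of the two sides. The blind forecast of -45.0 kcal/mol for the reaction energy in electronic energy between the separate, relaxed molecules of the two sides at ωB97M-V/def2-TZVP//B3LYP-D3(BJ)/def2-SVP in the gas phase was 53.1 kcal/mol too low.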